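Question: for the addition of `[N-]=[N+]=Cc1ccc(Cl)cc1` to `CC1=CC1`, follow the path from reactants to product and say where the transition state lies, what its barrier is, and how far each of the two new bonds has come there.

Answer. Begin at the reactant end, with every bond still as drawn. In `Clc1ccc([CH:9]=[N+:3]=[N-:5])cc1` the carbon C9 carries the chlorophenyl ring and one hydrogen. It is double-bonded to the positively charged N3, which in turn is double-bonded to the terminal, negatively charged N5. In `C[C:6]1=[CH:2]C1` the ring of three carbons holds the double bond C2-C6, where C6 carries the methyl group and C2 carries a hydrogen. The product `C[C@:6]12C[C@H:2]1[C@@H:9](c1ccc(Cl)cc1)[N:3]=[N:5]2` shows what has to happen. C9-C2 forms and N5-C6 forms. C9-N3 drops to a single bond, and C2-C6 drops to a single bond. N3 and N5 lose their formal charges. The new ring contains C9, N3, N5, C6 and C2, and it shares the C2-C6 edge with the three-membered ring, which stays intact. The reacting atoms form a ring of five atoms at the transition state.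

Three things are open. Where on the path does the transition state lie? How high is it? Which of the two new bonds has come further there?

Two conventions are needed to read the path: bond orders are Wiberg bond orders in the IAO basis, and what follows is electronic energy at B3LYP-D3(BJ)/def2-SVP in the gas phase wherever nothing else is named, with each barrier counted from the complex of the two partners.

Look at the two gaps that have to close, from C9 to C2 and from N5 to C6, near the start of the stretch: at 3% of the stretch of the path in which the bonds change the electronic energy at B3LYP-D3(BJ)/def2-SVP in the gas phase is 7.7 kcal/mol above the complex of the two partners, with C9-C2 at 2.64 Å (bond order 0.06), N5-C6 at 2.64 Å (0.05).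

The next thing to look for is the top of the profile. In the calculation, the transition state comes at 30% of the stretch of the path in which the bonds change, and judged by how far the bond changes have come, the transition state is early. The two gaps are the thing to inspect at that very place: at 30% of the stretch of the path in which the bonds change the electronic energy at B3LYP-D3(BJ)/def2-SVP in the gas phase is 13.4 kcal/mol above the complex of the two partners, with C9-C2 at 2.33 Å (bond order 0.26), N5-C6 at 2.34 Å (0.23). As for the pair of new bonds, C9-C2 and N5-C6 are about equally far along at the transition state. On the form of the profile as a whole, the path has a single stage.

The height of the saddle point comes out as a 13.4 kcal/mol barrier in electronic energy above the complex of the two partners at B3LYP-D3(BJ)/def2-SVP in the gas phase. On the same geometries, the second computation yields a 15.4 kcal/mol barrier in electronic energy above the complex of the two partners at ωB97M-V/def2-TZVP//B3LYP-D3(BJ)/def2-SVP in the gas phase.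

What remains is the product end, where the same two contacts are to be read as bonds of the new ring: at 97% of the stretch of the path in which the bonds change the electronic energy at B3LYP-D3(BJ)/def2-SVP in the gas phase is 38.4 kcal/mol below the complex of the two partners, with C9-C2 at 1.58 Å (bond order 0.95), N5-C6 at 1.64 Å (0.89).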